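Groups at the reacting carbons, read off `O=[C:8]=[CH:7]Cl.CO[CH:1]=[C:4]=O>>CO[C@@H:1]1[C:8](=O)[C@@H:7](Cl)[C:4]1=O`: C7 carries chlorine and one hydrogen, C1 a methoxy group and one hydrogen, and C8 and C4 each a doubly bonded oxygen.

The step drawn here, read from left to right, is a [2+2] cycloaddition of two ketenes to a cyclobutane-1,3-dione.

The left molecule is chloroketene, `O=[C:8]=[CH:7]Cl`, with C8 double-bonded to C7; the right one is methoxyketene, `CO[CH:1]=[C:4]=O`, with C4 double-bonded to C1. The one product, `CO[C@@H:1]1[C:8](=O)[C@@H:7](Cl)[C:4]1=O`, is a four-membered all-carbon ring, running C1, C8, C7, C4 and back to C1. New on the product side are C7-C4 and C8-C1, each linking the two former ketenes. C7-C8 drops to a single bond, and C1-C4 drops to a single bond, leaving neither carbon-carbon double bond in the product. In the ring, C8 and C4 are the carbonyl carbons, and C1 and C7 are stereocentres as drawn, each set between those two.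

The geometries come from B3LYP-D3(BJ)/def2-SVP and stay the same at both levels; by reaction energy is meant the difference between the separate, relaxed molecules of the two sides; the comparison is of electronic energies in the gas phase. For this step the calculation gives a reaction energy of -31.0 kcal/mol at B3LYP/def2-SVP and of -36.1 kcal/mol at B3LYP-D3(BJ)/def2-SVP, a shift of -5.1 kcal/mol. Within the class, over 52 counted steps, shifts run from -7.9 kcal/mol to -5.2 kcal/mol in eight cases of ten, with a median of -7.3 kcal/mol; this step, not one of those counted, lies over that span. For a further step in this class, take 7.3 kcal/mol off its reaction energy at B3LYP/def2-SVP to estimate the one at B3LYP-D3(BJ)/def2-SVP, with a margin of 2.1 kcal/mol (how far the span above reaches from its median); that margin is on the change of level alone. On this step: -31.0 kcal/mol less 7.3 kcal/mol gives -38.3 kcal/mol; at B3LYP-D3(BJ)/def2-SVP the calculation gives -36.1 kcal/mol; 2.2 kcal/mol apart, outside the margin.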